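Question: how does `NC(O)/C=C/O` lose molecular hydrogen to give `NC(=O)/C=C/O`, how high is the barrier, and what does the transition state look like?

The forecaster pictured, on seeing the structures, the two hydrogens leaving as a pair with no ionic stop on the way. As drawn, the reaction is `N[CH:3](/C=C/O)[OH:7]>>N[C:3](/C=C/O)=[O:7].[H][H]`. C3 carries the amino group, the vinyl chain with its terminal hydroxyl group, the hydrogen H3 and the oxygen O7, and O7 carries H7. The bond C3-H3 breaks. The bond O7-H7 breaks. The bond H7-H3 forms. The bond C3-O7 rises to a double bond. The reacting atoms H7, H3, C3 and O7 close a ring of four atoms at the saddle point.

The forecaster reasoned that a ring of this size would force bond breaking and bond making through poor orbital overlap, and that the elimination should therefore be very costly. It reasoned further that the amino group and the vinyl group would feed electron density toward C3 and should make H3 leave as a hydride, while H7 would leave as a proton. That help was expected to take something off the cost, but the forecaster judged that the four-membered arrangement would still decide the height. On the geometry, the forecaster thought that both departing bonds should be stretched at the top of the path. The bond from carbon to hydrogen was expected to be the weaker partner and to be stretched further than the bond from oxygen to hydrogen. With the hydrogen molecule and the carbonyl group both expected to be mostly in place by then, the forecaster concluded that the transition state would lie late.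

Now the optimised structures, beginning with the bond from carbon to hydrogen. The calculation starts from C3-H3 measuring 1.12 Å at the reactant end of the path. At the top of the path it has C3-H3 measuring 1.93 Å at the transition state. For this distance, the forecast of 1.55 Å for C3-H3 is 0.38 Å shorter than the calculated value.

Next the hydroxyl hydrogen. The starting minimum has O7-H7 measuring 0.97 Å at the reactant end of the path, and the saddle point shows O7-H7 measuring 1.12 Å at the transition state. The forecast of 1.30 Å for O7-H7 is 0.18 Å longer than the calculated value.

The new bond between the two hydrogens completes the ring. The saddle point places H7-H3 measuring 1.24 Å, and the path closes with H7-H3 measuring 0.76 Å at the product end of the path.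

How is the electron density spread over the ring? A word on the quantities used: the charges are IAO charges and the bond orders are of Wiberg's kind, in the IAO basis, at B3LYP-D3(BJ)/def2-SVP. The hydrogen on carbon goes from a charge of 0.08 e on H3 at the reactant end of the path to a charge of -0.43 e on H3 at the transition state. Its carbon goes from a charge of 0.21 e on C3 at the reactant end of the path to a charge of 0.47 e on C3 at the transition state. The hydroxyl hydrogen goes from a charge of 0.33 e on H7 at the reactant end of the path to a charge of 0.29 e on H7 at the transition state.

How high is the climb? The convention comes before the energy: the level is ωB97M-V/def2-TZVP//B3LYP-D3(BJ)/def2-SVP in the gas phase and the energies are given in electronic energy, unless something else is named; a barrier is counted from the minimum at the reactant end of the path. Across the functionals, on the geometries optimised at B3LYP-D3(BJ)/def2-SVP, the saddle point's and those of the minima on both sides, the barrier in electronic energy above the minimum at the reactant end of the path in the gas phase comes to 60.0 kcal/mol at B3LYP-D3(BJ)/def2-SVP, 69.4 kcal/mol at M06-2X/def2-TZVP and 67.0 kcal/mol at ωB97M-V/def2-TZVP. The saddle point stands at a barrier of 67.0 kcal/mol in electronic energy above the minimum at the reactant end of the path at ωB97M-V/def2-TZVP//B3LYP-D3(BJ)/def2-SVP in the gas phase. On the height, the blind forecast of 78.0 kcal/mol for the barrier in electronic energy above the minimum at the reactant end of the path at ωB97M-V/def2-TZVP//B3LYP-D3(BJ)/def2-SVP in the gas phase lies 11.0 kcal/mol over the calculated value. From end to end the calculation obtains a -2.6 kcal/mol reaction energy in electronic energy between the minima at the two ends of the path at ωB97M-V/def2-TZVP//B3LYP-D3(BJ)/def2-SVP in the gas phase.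

How far have the bonds come at the saddle point? By bond order, C3-H3 has made 78% of its change in bond order at the transition state, and O7-H7 has made 45% of its change in bond order. For the new bond, H7-H3 has made 29% of its change in bond order. The hydrogen molecule is thus less fully formed at the saddle point than the forecaster expected. At the transition state, C3-H3 is further along than O7-H7, and at the transition state, H7-H3 is less advanced than C3-H3. As a whole, the three forming and breaking bonds have made 51% of their change in bond order on average at the transition state. As to where the saddle point lies on the path, the blind forecast that the transition state would be late does not hold: the transition state is central.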